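Let us put the two partners on the board and read off what sits where. Here is the nitrone, `C/[N+:1]([O-:4])=[CH:8]/C1CC1`. Its carbon C8 bears a cyclopropyl group and one hydrogen, and it is doubly bonded to N1. N1 carries a methyl group and the oxygen O4, with a formal positive charge on N1 and a formal negative charge on O4. Here is the alkyne, `c1coc(C[C:5]#[CH:9])n1`. Its end carbon C9 bears one hydrogen. The inner carbon C5 bears a methylene group, and that methylene leads to an oxazole ring, joined at the ring carbon that stands between the ring oxygen and the ring nitrogen.

We have three atoms from the nitrone, C8, N1 and O4, and two from the alkyne, C5 and C9, so a ring of five atoms closes. The alkyne can meet the nitrone in two ways, and we name each way by where the substituted carbon C5 ends up. One way is the substituted carbon at carbon path, `C/[N+:1]([O-:4])=[CH:8]/C1CC1.c1coc(C[C:5]#[CH:9])n1>>C[N:1]1[O:4][CH:9]=[C:5](Cc2ncco2)[C@H:8]1C1CC1`. Here C8-C5 and O4-C9 form. The other way is the substituted carbon at oxygen path, `C/[N+:1]([O-:4])=[CH:8]/C1CC1.c1coc(C[C:5]#[CH:9])n1>>C[N:1]1[O:4][C:5](Cc2ncco2)=[CH:9][C@@H:8]1C1CC1`. Here C8-C9 and O4-C5 form. On each path C8-N1 drops to a single bond, and C5-C9 drops from a triple to a double bond. The products are `C[N:1]1[O:4][CH:9]=[C:5](Cc2ncco2)[C@H:8]1C1CC1` and `C[N:1]1[O:4][C:5](Cc2ncco2)=[CH:9][C@@H:8]1C1CC1`, in that order. In the one, the arm with the oxazole sits on the ring carbon next to C8; in the other, it sits on the ring carbon next to O4.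

What would one expect from these drawings alone? The forecaster reasoned that the arm on C5 would behave much like an alkyl group. The forecaster reasoned that a C8 bearing the cyclopropyl group would prefer the bare carbon C9, and that the small oxygen would attach to C5. The forecaster expected that the orbital coefficients of the alkyne would pair C9 with the carbon end of the nitrone and C5 with the oxygen. The forecaster expected that the other path would press C8 against C5 and its arm, and that its orbital match would be slightly worse. The forecaster expected that the substituted carbon at oxygen path would have the lower barrier.

Unless something else is named, an energy here is an electronic energy at ωB97M-V/def2-TZVP on geometries from B3LYP-D3(BJ)/def2-SVP in the gas phase and a barrier is counted from the separated molecules. The blind forecast that the substituted carbon at oxygen path would have the lower barrier does not hold: the barrier in electronic energy above the separated molecules at ωB97M-V/def2-TZVP//B3LYP-D3(BJ)/def2-SVP in the gas phase on the substituted carbon at carbon path, 11.2 kcal/mol, and that on the substituted carbon at oxygen path, 11.1 kcal/mol, are about the same.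

Let us now walk each path to its saddle point. At both, the reacting atoms form a ring of five atoms. We need our terms on the board for this: by bond order is meant the Wiberg bond order in the IAO basis, by charge the IAO charge, at B3LYP-D3(BJ)/def2-SVP. As for the position on the path, the transition state is early in both paths.

Take the new bonds of the first path. C8-C5 has made 32% of its change in bond order at the transition state of the substituted carbon at carbon path, and O4-C9 has made 32% of its change in bond order. At the transition state of the substituted carbon at carbon path, O4-C9 and C8-C5 are about equally far along.

We ask the same of the other pair of new bonds. C8-C9 has made 35% of its change in bond order at the transition state of the substituted carbon at oxygen path, and O4-C5 has made 29% of its change in bond order.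

Now we set the two heights side by side on the common zero. The barrier in electronic energy above the separated molecules at ωB97M-V/def2-TZVP//B3LYP-D3(BJ)/def2-SVP in the gas phase of the substituted carbon at oxygen path and that of the substituted carbon at carbon path lie 0.1 kcal/mol apart, which counts as about the same. The substituted carbon at oxygen path and the substituted carbon at carbon path lie too close to name a winner.

What do the two saddle points look like atom by atom? We start at the nitrone carbon, where the charge on C8 at the transition state of the substituted carbon at carbon path, -0.03 e, and that at the transition state of the substituted carbon at oxygen path, -0.02 e, are about the same. At the nitrone oxygen, the charge on O4 at the transition state of the substituted carbon at carbon path, -0.42 e, is more positive than that at the transition state of the substituted carbon at oxygen path, -0.46 e. On the alkyne carbons, the calculation has C5 with a charge of -0.11 e at the transition state of the substituted carbon at carbon path and C9 with a charge of -0.15 e. Across the fork it has C9 with a charge of -0.27 e at the transition state of the substituted carbon at oxygen path and C5 with a charge of 0.03 e.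

What lies at the end of each path? The reaction energy in electronic energy between the separate, relaxed molecules of the two sides at ωB97M-V/def2-TZVP//B3LYP-D3(BJ)/def2-SVP in the gas phase on the substituted carbon at oxygen path, -52.8 kcal/mol, is lower than that on the substituted carbon at carbon path, -51.2 kcal/mol.

We close with one further comparison of the two saddle points: the barrier in electronic energy above the separated molecules at B3LYP-D3(BJ)/def2-SVP in the gas phase on the substituted carbon at carbon path, 5.6 kcal/mol, and that on the substituted carbon at oxygen path, 5.7 kcal/mol, are about the same.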